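Which bonds change in the step `COC[N:4]=[N+:9]=[N-:8].COB(OC)[C:5]#[CH:7]>>COC[n:4]1[n:9][n:8][cH:7][c:5]1B(OC)OC`, and how high is its barrier?

N4 of the azide `COC[N:4]=[N+:9]=[N-:8]` carries the methoxymethyl group, whose methylene carbon stands between N4 and a methoxy oxygen. N4 is joined to N9, the central nitrogen with the formal plus charge, and N9 is joined to N8, the terminal nitrogen with the formal minus charge, which bears no group at all. The other partner, `[CH:7]#[C:5]B(OC)OC`, is a terminal alkyne: C5 carries the boron atom with its two methoxy groups, and C7 carries one hydrogen. So the two groups of the reaction sit on N4 and on C5, and N8 and C7 are the unsubstituted ends of their chains.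

The azide offers two ends, N4 and N8, and the alkyne offers two carbons, C5 and C7. The drawn product fixes the pairing: N4 goes to the boron-bearing carbon C5, and N8 goes to C7, the carbon with the hydrogen. N4-C5 forms and N8-C7 forms, so two new bonds form, and both chains are closed into one ring. The product `COC[n:4]1[n:9][n:8][cH:7][c:5]1B(OC)OC` has a five-membered ring of three nitrogens and two carbons, with N4, N9, N8, C7 and C5 in that order around it. The methoxymethyl group stays on N4, the boron stays on C5, and the hydrogen stays on C7, so the two groups stand on neighbouring ring atoms. No atom leaves either partner. C5-C7 is a triple bond in the alkyne as drawn and a bond of the ring in the product, and N4-N9 and N9-N8 are double bonds in the azide as drawn and bonds of the ring in the product.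

That leaves the height of the barrier. Each number in a solvent rests on single points at the gas-phase geometries, in electronic energy at B3LYP-D3(BJ)/def2-SVP, and is set against the gas phase; the barrier is counted from the complex of the two partners; up to 0.5 kcal/mol counts as about the same. For this step the calculation gives a barrier of 18.0 kcal/mol in the gas phase. With the conductor-like model, acetonitrile raises the barrier by 0.4 kcal/mol; toluene raises it by 0.3 kcal/mol: both count as about the same as in the gas phase. With SMD, acetonitrile lowers the barrier by 0.2 kcal/mol; toluene lowers it by 0.5 kcal/mol: both count as about the same as in the gas phase. The two continuum models part most for toluene: SMD gives a barrier 0.8 kcal/mol lower than the conductor-like model. By charge is meant the IAO charge. The labelled atoms are N4, N9 and N8 of the azide and C5 and C7 of the alkyne as drawn; N4-C5 and N8-C7 form at them, and N4-N9, N9-N8 and C5-C7 change their bond order. At the transition state the labelled atoms bear 0.29 e less charge, signs aside, than at the reactant end of the path. In every 100 steps computed alike whose labelled atoms bear over 0.10 e less charge, signs aside, at the transition state, acetonitrile in the conductor-like model lowers the barrier in 31, raises it in 33 and leaves it about the same in 36: this step belongs to the 36 with about the same barrier; in SMD acetonitrile leaves this step's barrier about the same.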